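The question is how high the barrier is for the step `C[N+:4](C)([O-:7])[CH2:3][CH2:8]CC#N>>C[N:4](C)[OH:7].N#CC[CH:8]=[CH2:3]`, and on which choices that number depends.

In the reactant, N4 carries a formal positive charge, two methyl groups, O7 with a formal negative charge, and C3. C3 is a methylene carbon joined to C8, and C8 bears H8 and a methylene group that leads on to the cyano group. On the way to `C[N:4](C)[OH:7]` and `[CH2:3]=[CH:8]CC#N`, H8-O7 forms, H8-C8 breaks, C3-N4 breaks and C8-C3 rises to a double bond.

The forecaster pictured O7 as an internal base that would take H8 from C8 while C3-N4 would break. It reasoned that the cyclic transition state would be costly to reach. The forecaster thought the cyano group would acidify H8 slightly. For the energy of the whole step, the forecaster reasoned that the separated charges of the reactant would vanish in the products. It argued that a strong oxygen-hydrogen bond and a carbon-carbon pi bond would replace a carbon-hydrogen and a carbon-nitrogen sigma bond. It expected the step to be exothermic.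

Now the convention: the level is ωB97M-V/def2-TZVP//B3LYP-D3(BJ)/def2-SVP in the gas phase and the energies are given in electronic energy, unless something else is named; a barrier is counted from the reactant at its lowest located minimum. For the climb to the saddle point, the calculation finds a barrier in electronic energy above the reactant at its lowest located minimum at ωB97M-V/def2-TZVP//B3LYP-D3(BJ)/def2-SVP in the gas phase that comes to 25.6 kcal/mol. The blind forecast of 27.0 kcal/mol for the barrier in electronic energy above the reactant at its lowest located minimum at ωB97M-V/def2-TZVP//B3LYP-D3(BJ)/def2-SVP in the gas phase lies 1.4 kcal/mol over the calculated value and counts as a hit. For the whole reaction, the computed result is an 8.1 kcal/mol reaction energy in electronic energy between the separate, relaxed molecules of the two sides at ωB97M-V/def2-TZVP//B3LYP-D3(BJ)/def2-SVP in the gas phase. The blind forecast of -10.0 kcal/mol for the reaction energy in electronic energy between the separate, relaxed molecules of the two sides at ωB97M-V/def2-TZVP//B3LYP-D3(BJ)/def2-SVP in the gas phase lies 18.1 kcal/mol under the calculated value.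

The barrier then depends on the kind of energy. Adding the vibrational ground state gives a barrier in electronic energy with zero-point energy above the reactant at its lowest located minimum at ωB97M-V/def2-TZVP//B3LYP-D3(BJ)/def2-SVP in the gas phase that comes to 21.3 kcal/mol. The next kind brings a barrier in enthalpy above the reactant at its lowest located minimum at ωB97M-V/def2-TZVP//B3LYP-D3(BJ)/def2-SVP in the gas phase that comes to 21.3 kcal/mol. Passing to the harmonic treatment of free energy yields a barrier in free energy (harmonic, 1 atm) above the reactant at its lowest located minimum at ωB97M-V/def2-TZVP//B3LYP-D3(BJ)/def2-SVP in the gas phase that comes to 21.7 kcal/mol.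

The treatment of low modes after Grimme gives each vibration an entropy between that of a harmonic oscillator and that of a free rotor, closer to the rotor the softer the vibration, while zero-point energy and enthalpy stay harmonic. With that treatment the value is a barrier in free energy (low modes after Grimme, 1 atm) above the reactant at its lowest located minimum at ωB97M-V/def2-TZVP//B3LYP-D3(BJ)/def2-SVP in the gas phase that comes to 21.3 kcal/mol. The standard state comes next: the harmonic treatment has a barrier in free energy (harmonic, 1 M) above the reactant at its lowest located minimum at ωB97M-V/def2-TZVP//B3LYP-D3(BJ)/def2-SVP in the gas phase that comes to 21.7 kcal/mol, and the treatment of low modes has a barrier in free energy (low modes after Grimme, 1 M) above the reactant at its lowest located minimum at ωB97M-V/def2-TZVP//B3LYP-D3(BJ)/def2-SVP in the gas phase that comes to 21.3 kcal/mol.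

The second choice is the method applied to fixed structures. With the saddle point and the minima on both sides kept as optimised at B3LYP-D3(BJ)/def2-SVP, the barrier in electronic energy above the reactant at its lowest located minimum in the gas phase comes to 17.8 kcal/mol at B3LYP-D3(BJ)/def2-SVP, 21.1 kcal/mol at B3LYP-D3(BJ)/def2-TZVP, 26.0 kcal/mol at M06-2X/6-311+G(d,p), 21.4 kcal/mol at ωB97X-D/def2-SVP and 25.6 kcal/mol at ωB97M-V/def2-TZVP. Set against the geometry's own level, in electronic energy in the gas phase, the change from B3LYP-D3(BJ)/def2-SVP to B3LYP-D3(BJ)/def2-TZVP//B3LYP-D3(BJ)/def2-SVP raises the barrier, counted from the reactant at its lowest located minimum, by 3.3 kcal/mol. In the same comparison, in electronic energy in the gas phase, the change from B3LYP-D3(BJ)/def2-SVP to ωB97X-D/def2-SVP//B3LYP-D3(BJ)/def2-SVP raises the barrier, counted from the reactant at its lowest located minimum, by 3.6 kcal/mol. The third entry of this comparison is that in electronic energy in the gas phase, the change from B3LYP-D3(BJ)/def2-SVP to M06-2X/6-311+G(d,p)//B3LYP-D3(BJ)/def2-SVP raises the barrier, counted from the reactant at its lowest located minimum, by 8.2 kcal/mol.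

A continuum around the molecule enters last, with two models for each of two solvents. For the first solvent, going from the gas phase to a conductor-like polarizable continuum model of acetonitrile at B3LYP-D3(BJ)/def2-SVP, in electronic energy, raises the barrier, counted from the reactant at its lowest located minimum, by 6.6 kcal/mol. Its second model says that going from the gas phase to the SMD (solvation model based on density) continuum model of acetonitrile at B3LYP-D3(BJ)/def2-SVP, in electronic energy, raises the barrier, counted from the reactant at its lowest located minimum, by 5.7 kcal/mol. For the other solvent, going from the gas phase to a conductor-like polarizable continuum model of toluene at B3LYP-D3(BJ)/def2-SVP, in electronic energy, raises the barrier, counted from the reactant at its lowest located minimum, by 3.6 kcal/mol. Finally, going from the gas phase to the SMD (solvation model based on density) continuum model of toluene at B3LYP-D3(BJ)/def2-SVP, in electronic energy, raises the barrier, counted from the reactant at its lowest located minimum, by 2.7 kcal/mol.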